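The step `Br[c:5]1nc[cH:3][n:7][n:8]1.COc1ccc(C[C:6]#[CH:1])cc1>>COc1ccc(C[c:6]2[c:5](Br)nc[cH:3][cH:1]2)cc1.[N:7]#[N:8]` has two bonds to make, C5-C6 and C3-C1, and two to break, C5-N8 and N7-C3. In the six-membered ring of `Br[c:5]1nc[cH:3][n:7][n:8]1`, C5 carries the bromine and is bonded to N8, while C3 carries a hydrogen and is bonded to N7; N7 and N8 are neighbours in the ring. In `[CH:1]#[C:6]Cc1ccc(OC)cc1`, C1 is the terminal alkyne carbon with its hydrogen, and C6 carries the methylene link to the methoxyphenyl ring. N7 and N8 leave as dinitrogen, `N#N`, and the remaining four ring atoms join C6 and C1 in the six-membered pyridine ring of `COc1ccc(C[c:6]2[cH:1][cH:3]cn[c:5]2Br)cc1`, where the bromine on C5 and the methylene link on C6 stand on neighbouring ring atoms. The saddle point and the minima on both sides were optimised at B3LYP-D3(BJ)/def2-SVP, and every other level here is a single point on those structures. The step drawn here, read from left to right, is a Diels-Alder reaction of a triazine or pyridazine with an alkyne in which dinitrogen leaves in the same kinetic step. From the saddle point the path followed at this level leads down to the aromatic ring and dinitrogen and passes the bicyclic adduct's geometry without stopping at a minimum.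

How high is this saddle point above the starting molecules, and how far does that number differ from one level to another? What energy separates the two sides of the step at each level? Unless the sentence names something else, read every energy as electronic energy at B3LYP-D3(BJ)/def2-SVP in the gas phase and every barrier as measured from the separated molecules.

Here the calculation gives an 18.8 kcal/mol barrier above the separated molecules, in electronic energy at B3LYP-D3(BJ)/def2-SVP in the gas phase. On the same structures, a change of basis set brings a 17.4 kcal/mol barrier above the separated molecules, in electronic energy at B3LYP-D3(BJ)/6-31G(d)//B3LYP-D3(BJ)/def2-SVP in the gas phase. The third level, with its own functional and basis set, gives a 25.9 kcal/mol barrier above the separated molecules, in electronic energy at ωB97X-D/def2-TZVP//B3LYP-D3(BJ)/def2-SVP in the gas phase.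

The two ends of the step have their own numbers. The geometry's own level assigns them a reaction energy of -104.0 kcal/mol between the separate, relaxed molecules of the two sides, in electronic energy at B3LYP-D3(BJ)/def2-SVP in the gas phase. The change of basis set brings a reaction energy of -104.4 kcal/mol between the separate, relaxed molecules of the two sides, in electronic energy at B3LYP-D3(BJ)/6-31G(d)//B3LYP-D3(BJ)/def2-SVP in the gas phase. The third level brings a reaction energy of -104.4 kcal/mol between the separate, relaxed molecules of the two sides, in electronic energy at ωB97X-D/def2-TZVP//B3LYP-D3(BJ)/def2-SVP in the gas phase.

What remains is the difference from level to level for this one saddle point, taken against the geometry's own level and in the same order. For the change of basis set, going from B3LYP-D3(BJ)/def2-SVP to B3LYP-D3(BJ)/6-31G(d)//B3LYP-D3(BJ)/def2-SVP, in electronic energy in the gas phase, lowers the barrier, counted from the separated molecules, by 1.4 kcal/mol. For the third level, going from B3LYP-D3(BJ)/def2-SVP to ωB97X-D/def2-TZVP//B3LYP-D3(BJ)/def2-SVP, in electronic energy in the gas phase, raises the barrier, counted from the separated molecules, by 7.1 kcal/mol.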